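The first thought on seeing the structures goes to the five-membered ring on the left: `O=[c:9]1[o:7][n:6][c:3](-[c:2]2ccc(C3CC3)o2)[o:8]1>>O=[C:9]=[O:7].c1c[c:2]([N:6]=[C:3]=[O:8])oc1C1CC1`

As drawn, from left to right, this step is a loss of carbon dioxide from a dioxazolone to an isocyanate (the Lossen type).

What does the drawing hold? Walking round the ring from the carbonyl carbon gives C9, O7, N6, C3 and O8, and O8 closes back onto C9. C9 bears the exocyclic oxygen. C3 bears a furan ring through C2, and that furan carries a cyclopropyl group on its other carbon next to the ring oxygen.

Which bonds have to change? Reading the two sides against each other, three bonds break: N6-O7, C9-O8 and C2-C3. One bond forms: C2-N6. On the right, C9 leaves with O7 and the exocyclic oxygen as carbon dioxide. C3 stays with O8 and N6, and the furan now hangs on N6 through C2, so the group has moved from carbon to nitrogen.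

Where should the ring give way? The forecaster reasoned that N6-O7 would be the weakest link and the natural place to begin. It expected the stretching of that bond to govern the transition state. C9-O8 was expected to lag behind, with the migration of the furanyl group only just starting.

What should the saddle point look like? The forecaster reasoned that N6-O7 would have to be well broken before the migration and the second carbon-oxygen cleavage could advance. Such a transition state would be neither very early nor very late, and so central. At that point N6-O7 should be stretched further than C9-O8.

How high should the climb be? The forecaster argued that the furan ring would assist the migration toward nitrogen. That help was expected to keep the barrier down.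

Start with the weak ring bond. The optimised structures have N6-O7 measuring 1.41 Å at the reactant end of the path and N6-O7 measuring 1.96 Å at the transition state. The forecast of 1.85 Å for N6-O7 came out 0.11 Å too short, which counts as a hit.

The second ring bond comes next. Here the optimised structures have C9-O8 measuring 1.38 Å at the reactant end of the path and C9-O8 measuring 1.93 Å at the transition state. The forecast of 1.62 Å for C9-O8 came out 0.31 Å too short.

And around the migrating carbon? The calculation has C2-C3 measuring 1.44 Å at the reactant end of the path and C2-C3 measuring 1.48 Å at the transition state. The new bond to nitrogen stands at C2-N6 measuring 2.07 Å and ends as C2-N6 measuring 1.36 Å at the product end of the path.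

How far has each bond come at the saddle point? In what follows, by bond order is meant the Wiberg bond order in the IAO basis, by charge the IAO charge, at B3LYP-D3(BJ)/def2-SVP. N6-O7 has made 65% of its change in bond order at the transition state, and C9-O8 has made 67% of its change in bond order. C2-N6 has made 20% of its change in bond order, and C2-C3 has made 18% of its change in bond order. On average the four forming and breaking bonds stand at 43% of their change in bond order. The four bonds give a synchronicity of 0.63 at the transition state. The blind forecast that the transition state would be central holds: the saddle point is central.

What does the motion across the saddle point look like? The optimised structure has a single imaginary frequency of 464i cm-1. Of the stretching of the four forming and breaking bonds in the imaginary mode, N6-O7 makes up 42%. Along the path C9-O8 and N6-O7 change together. Along the path the bonds change in one stage.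

Where does the charge sit on the two ring oxygens? The calculation has a charge of -0.21 e on O7 at the reactant end of the path and a charge of -0.34 e on O7 at the transition state. Beside them stand a charge of -0.29 e on O8 at the reactant end of the path and a charge of -0.44 e on O8 at the transition state.

The remaining question is the energy. Here the level is ωB97X-D/def2-SVP//B3LYP-D3(BJ)/def2-SVP in the gas phase, energies are told in electronic energy with zero-point energy and a barrier is measured from the minimum at the reactant end of the path, save where something else is named. Between the two ends of the step the calculation places a -45.7 kcal/mol reaction energy between the minima at the two ends of the path, in electronic energy with zero-point energy at ωB97X-D/def2-SVP//B3LYP-D3(BJ)/def2-SVP in the gas phase.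

Does the surrounding medium matter for the climb? At B3LYP-D3(BJ)/def2-SVP, in electronic energy, the SMD (solvation model based on density) continuum model of acetonitrile in place of the gas phase lowers the barrier, counted from the reactant at its lowest located minimum, by 1.9 kcal/mol. At B3LYP-D3(BJ)/def2-SVP, in electronic energy, the SMD (solvation model based on density) continuum model of toluene in place of the gas phase moves the barrier, counted from the reactant at its lowest located minimum, by 1.0 kcal/mol: the two values count as about the same.

That leaves the height of the saddle point itself. With the saddle point and the minima on both sides kept as optimised at B3LYP-D3(BJ)/def2-SVP, the barrier in electronic energy with zero-point energy above the minimum at the reactant end of the path in the gas phase comes to 35.6 kcal/mol at B3LYP-D3(BJ)/def2-SVP, 41.3 kcal/mol at M06-2X/6-311+G(d,p), 39.7 kcal/mol at PBE0-D3(BJ)/def2-TZVP, 40.3 kcal/mol at ωB97X-D/def2-TZVP and 43.5 kcal/mol at ωB97X-D/def2-SVP. The blind forecast of 32.0 kcal/mol for the barrier in electronic energy with zero-point energy above the minimum at the reactant end of the path at ωB97X-D/def2-SVP//B3LYP-D3(BJ)/def2-SVP in the gas phase came out 11.5 kcal/mol too low.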